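`C[C:8]#[C:5][CH2:9][O:6][S@@:4](=O)c1ccccc1Cl`

A: Take the ring in which the bonds change: at the transition state the reacting atoms S4, O6, C9, C5 and C8 form a ring of five atoms. The reaction as drawn is `C[C:8]#[C:5][CH2:9][O:6][S@@:4](=O)c1ccccc1Cl>>C[C:8](=[C:5]=[CH2:9])[S:4](=O)(c1ccccc1Cl)=[O:6]`.

B: And what do you call it?

A: As drawn, from left to right, this step is a [2,3] rearrangement of a propargyl sulfinate to an allenyl sulfone.

B: Which bonds have to form and which have to break?

A: C8-S4 forms and C9-O6 breaks. As drawn, C5-C9 rises to a double bond and O6-S4 rises to a double bond, while the triple bond C8-C5 becomes a double bond.

B: What sits on the reacting atoms?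

A: C8 bears the methyl group, and C9 is a methylene carbon bonded to O6. S4 carries O6, a second oxygen and the chlorinated aryl ring.

B: How long are the two key bonds at the saddle point?

A: The optimised structure has C8-S4 at 2.30 Å and C9-O6 at 1.93 Å at the transition state. The ends of the path offer C9-O6 measuring 1.43 Å at the reactant end of the path and C8-S4 measuring 1.81 Å at the product end of the path.

B: How far has each bond come?

A: The bond orders are of Wiberg's kind, in the IAO basis and the charges are IAO charges, at B3LYP-D3(BJ)/def2-SVP. The saddle point carries a bond order of 0.31 for C8-S4 at the transition state and a bond order of 0.44 for C9-O6. C8-S4 has made 42% of its change in bond order, and C9-O6 has made 53% of its change in bond order.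

B: Where between reactant and product does that place it, and does the path have one stage or two?

A: The transition state is central, and along the path the bonds change in one stage.

B: Where does the charge go on the oxygen and the sulfur?

A: The calculation starts with O6 with a charge of -0.56 e at the reactant end of the path and S4 with a charge of 1.25 e. At the saddle point it has O6 with a charge of -0.71 e at the transition state and S4 with a charge of 1.50 e.

B: How high is the barrier?

A: For the energies, unless something else is named, barriers are counted from the reactant at its lowest located minimum and given in free energy (low modes after Grimme, 1 atm), in the gas phase, at ωB97M-V/def2-TZVP//B3LYP-D3(BJ)/def2-SVP. The calculation gives a 33.0 kcal/mol barrier in free energy (low modes after Grimme, 1 atm) above the reactant at its lowest located minimum at ωB97M-V/def2-TZVP//B3LYP-D3(BJ)/def2-SVP in the gas phase.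

B: What does a continuum of acetonitrile do to it?

A: The barrier, counted from the reactant at its lowest located minimum, moves by 0.1 kcal/mol on the way from the gas phase into the SMD (solvation model based on density) continuum model of acetonitrile, at B3LYP-D3(BJ)/def2-SVP, in electronic energy: the two values count as about the same.

B: And where does the step end?

A: The step ends with a reaction energy that comes to -8.9 kcal/mol in free energy (low modes after Grimme, 1 atm) between the reactant and the product, each at its lowest located minimum at ωB97M-V/def2-TZVP//B3LYP-D3(BJ)/def2-SVP in the gas phase.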